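Two groups sit on the reacting atoms in `COC(=O)C[n:4]1[n:2][c:6](-c2ccccc2)[o:7][c:8]1=O>>COC(=O)C[N-:4][N+:2]#[C:6]c1ccccc1.O=[C:8]=[O:7]`: a phenyl group on C6 and, on N4, a methylene carrying a methyl ester. As drawn, from left to right, this step is a loss of carbon dioxide from a 1,3,4-oxadiazol-2(3H)-one to a nitrile imine.

The reactant, `COC(=O)C[n:4]1[n:2][c:6](-c2ccccc2)[o:7][c:8]1=O`, is built around a five-membered ring, which runs N4, N2, C6, O7, C8 and closes from C8 back to N4. C8 is a carbonyl carbon: it carries an oxygen outside the ring and stands between N4 and O7. C6 stands between N2 and O7 and is the ring carbon that bears the phenyl group. The ester group lies outside the ring, one methylene away from N4, and none of its atoms carries a label.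

Two bonds break, C6-O7 and N4-C8, and the ring opens at both places in the same step. The drawings give the bonds that differ between the two sides; they leave open the sequence of those changes. O7 stays on C8, and C8-O7 rises to a double bond. C8 now bears two doubly bonded oxygens, and this unit is the carbon dioxide of the right-hand side, `O=C=O`. The other product is `COC(=O)C[N-:4][N+:2]#[C:6]c1ccccc1`. What is new in it is the triple bond between C6 and N2, with a formal positive charge on N2 and a formal negative charge on N4. N4 now bears that charge, the methylene with its ester, and N2; C6 bears the phenyl group and the triple bond.

Electronic energies in the gas phase, barriers from the reactant at its lowest located minimum; both levels on geometries from B3LYP-D3(BJ)/def2-SVP. At M06-2X/def2-TZVP this step's barrier is 56.6 kcal/mol, at ωB97M-V/def2-TZVP 57.9 kcal/mol: a move by +1.3 kcal/mol. Of its class 54 steps are computed alike: for them that move has a median of +0.7 kcal/mol, and eight of ten lie between +0.5 kcal/mol and +1.4 kcal/mol: this step lies inside that span. In eight of ten or more of these steps the class's median, added to the barrier at M06-2X/def2-TZVP, gave the barrier at ωB97M-V/def2-TZVP to within 0.7 kcal/mol: on a next step of the class computed alike allow for that much. On this step itself 56.6 kcal/mol with the median added gives 57.3 kcal/mol, 0.6 kcal/mol from the 57.9 kcal/mol at ωB97M-V/def2-TZVP: within that allowance; with nothing added the two barriers lie 1.3 kcal/mol apart; this step is itself among the 54 steps counted.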